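How high is the barrier for this step: `c1(ccc(-c2c[nH]c(C3(CCCC3)[N:3](Cc3n(CC)cnc3)CCC[CH2:7][Br:1])n2)cc1)C>>C1C([N+:3]2(Cc3n(cnc3)CC)CCC[CH2:7]2)(c2[nH]cc(n2)-c2ccc(C)cc2)CCC1.[Br-:1]`?

Let us begin with what the drawing shows. N3 carries three groups: a methylene linked to an imidazole ring with an ethyl group, a cyclopentane ring carbon that also bears a second imidazole ring with a methylphenyl group, and a chain of four carbons. That chain terminates in C7, which carries two hydrogens and Br1. On the right of the arrow, N3 bears a positive charge and bromide stands apart as an anion. The product holds a new five-membered ring. Two bonds change: N3-C7 forms and C7-Br1 breaks. The drawing shows a ring closure in which an amine drives out bromide from its own chain.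

What would one expect from these structures? The forecaster reasoned that turning a neutral molecule into a cation and an anion would push the barrier up. It also expected the large groups on N3 to push the barrier up further. The forecaster thought that the four-carbon tether would suit the closure and that bromide would be a good leaving group. It reasoned that the hydrogen on the imidazole nitrogen could reach the departing bromide and offset part of the penalty. For the transition state, the forecaster expected C7-Br1 to be strongly stretched because bromide would have to carry much negative charge. The forecaster reasoned that N3-C7 should be fairly advanced and that the large groups on N3 would keep it from getting much shorter.

Now for the calculated geometries. In the reactant the computation returns C7-Br1 of length 1.96 Å at the path's reactant end. The optimised saddle point has 2.03 Å for N3-C7 and 2.52 Å for C7-Br1 at the saddle. On the forming bond, the forecast of 2.05 Å for N3-C7 turned out 0.02 Å too long. The guess of 2.55 Å for C7-Br1 lay 0.03 Å too long. The product has N3-C7 measuring 1.53 Å at the product end.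

Next comes the bonding at the transition state. GFN2-xTB supplied the bond orders, of Wiberg's kind. The calculation assigns a bond order of 0.35 for N3-C7 at the saddle and a bond order of 0.53 for C7-Br1.

That brings us to your question. Barriers start from the reactant-side minimum, in gas-phase free energy (Grimme's treatment of low modes, at 298 K and 1 atm), unless noted. The structures and energies are those of the neural network potential OrbMol v2. This step has a 28.3 kcal/mol barrier. The blind guess of 23.0 kcal/mol for the barrier lay 5.3 kcal/mol too low. As for the balance of the step, the calculation reports a reaction energy of 5.7 kcal/mol between the path's two minima, where the products lie together as an ion pair. The path was traced from one initial conformer. The potential stands in for ωB97M-V/def2-TZVPD. The reaction energy is uphill only because nothing solvates the ions in the gas phase: in a polar solvent such a ring closure runs downhill, to the ammonium salt.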